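What sits on the reacting atoms? In `CC(=O)[N-:5][N+:1](C)=[CH2:2]` the formally negative N5 carries an acetyl group, the formally positive N1 carries a methyl group, and C2 is an unsubstituted methylene end. In `NC(=O)[CH:8]=[CH2:3]` C8 bears the primary amide group and C3 is the terminal methylene carbon.

What has to happen? C2-C8 forms and N5-C3 forms in the same step. A five-membered ring results, `CC(=O)N1C[C@@H](C(N)=O)CN1C`.

How high would one place the climb from the structures alone? The forecaster reasoned that the acetyl group draws electron density from the anionic end and should make the dipole less reactive. It thought the amide on the alkene a weaker acceptor than an ester or a nitrile, and it expected that part of the amide's conjugation with the alkene would have to be given up on the way. For the reaction energy the forecaster argued that two pi bonds would be traded for two sigma bonds, while it expected the delocalisation of the dipole and the amide conjugation to be lost.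

An energy needs its convention: barriers are counted from the separated molecules; unless something else is named they are given in electronic energy, in the gas phase, at ωB97M-V/def2-TZVP//B3LYP-D3(BJ)/def2-SVP.

What does the exo saddle point cost, with the amide carbonyl group on C8 s-trans to the C8-C3 double bond? The calculation finds a barrier in electronic energy above the separated molecules at ωB97M-V/def2-TZVP//B3LYP-D3(BJ)/def2-SVP in the gas phase that comes to 5.3 kcal/mol. The blind forecast of 15.0 kcal/mol for the barrier in electronic energy above the separated molecules at ωB97M-V/def2-TZVP//B3LYP-D3(BJ)/def2-SVP in the gas phase came out 9.7 kcal/mol too high. On the energy of the ring closure as a whole, the blind forecast of -36.0 kcal/mol for the reaction energy in electronic energy between the separate, relaxed molecules of the two sides at ωB97M-V/def2-TZVP//B3LYP-D3(BJ)/def2-SVP in the gas phase came out 14.5 kcal/mol too high.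

What does the kind of energy do to this number? As a start, going from electronic energy to electronic energy with zero-point energy at B3LYP-D3(BJ)/def2-SVP in the gas phase raises the barrier, counted from the separated molecules, by 2.2 kcal/mol. Next comes a barrier in enthalpy above the separated molecules at ωB97M-V/def2-TZVP//B3LYP-D3(BJ)/def2-SVP in the gas phase that comes to 6.5 kcal/mol. The harmonic treatment then yields a barrier in free energy (harmonic, 1 atm) above the separated molecules at ωB97M-V/def2-TZVP//B3LYP-D3(BJ)/def2-SVP in the gas phase that comes to 21.8 kcal/mol.

What is the treatment of low modes after Grimme? Each vibration's entropy is placed between that of a harmonic oscillator and that of a free rotor, the softer the vibration the closer to the rotor, while zero-point energy and enthalpy stay harmonic. With it the computed value is a barrier in free energy (low modes after Grimme, 1 atm) above the separated molecules at ωB97M-V/def2-TZVP//B3LYP-D3(BJ)/def2-SVP in the gas phase that comes to 21.7 kcal/mol. Moving the standard state leaves a barrier in free energy (low modes after Grimme, 1 M) above the separated molecules at ωB97M-V/def2-TZVP//B3LYP-D3(BJ)/def2-SVP in the gas phase that comes to 19.8 kcal/mol.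

What do other levels say on the same geometries? Side by side, with the saddle point and the minima on both sides kept as optimised at B3LYP-D3(BJ)/def2-SVP, the barrier in electronic energy above the separated molecules in the gas phase comes to 0.3 kcal/mol at B3LYP-D3(BJ)/def2-SVP, 3.9 kcal/mol at M06-2X/6-311+G(d,p), 2.5 kcal/mol at ωB97X-D/def2-SVP, 6.6 kcal/mol at ωB97X-D/def2-TZVP and 5.3 kcal/mol at ωB97M-V/def2-TZVP.

What does a continuum around the molecules change? For toluene, going from the gas phase to the SMD (solvation model based on density) continuum model of toluene at B3LYP-D3(BJ)/def2-SVP, in electronic energy, raises the barrier, counted from the separated molecules, by 1.7 kcal/mol. For acetonitrile, going from the gas phase to the SMD (solvation model based on density) continuum model of acetonitrile at B3LYP-D3(BJ)/def2-SVP, in electronic energy, raises the barrier, counted from the separated molecules, by 3.7 kcal/mol.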